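How high is the barrier for turning an amide about its nitrogen when an aromatic ring sits on that nitrogen? Start with the drawings: `c1(ccc(Cl)cc1)-c1oc(S[CH2:3][C:1](=[O:6])[NH:7][c:4]2nc(ccn2)-c2ccc(C)cc2)[n:5]n1`, molecule A, and `c1(noc(c1)C(C)(C)C)NC(=O)Nc1ccc(cc1)-c1no[c:10](c1)[NH:9][C:12](=[O:8])C1CC1`, molecule B.

At the moving part the pair look alike. A carbonyl carbon, C1 with O6 in molecule A and C12 with O8 in molecule B, sits on a nitrogen, N7 or N9, which also carries a hydrogen, H7 or H9, and a ring carbon, C4 or C10. In each the step is a rotation around the carbon-nitrogen bond of an N-aryl amide. The neighbours are where the drawings part ways. In molecule A, C4 belongs to a pyrimidine and has ring nitrogens on both flanks, and C1 carries the methylene C3, which leads through sulfur to an oxadiazole holding N5. In molecule B, C10 belongs to an isoxazole, with the ring oxygen on a flank and a hydrogen-bearing ring carbon on the other, and C12 carries a cyclopropane ring.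

OrbMol v2 (a neural network potential) provided both geometries and energies. Now the numbers, starting with molecule A. Gas-phase electronic energy is meant, measured from the starting minimum. Turning about the amide axis here meets a barrier of 10.4 kcal/mol for molecule A. Each barrier comes from one starting conformer only. End minus start of molecule A comes to 0.1 kcal/mol, and the two count as level. At the start H7 of molecule A stands on the side of O6, and at the end C4 does. C1-N7 of molecule A reads 1.43 Å at the saddle, against 1.38 Å at the start and 1.37 Å at the end. Keep an eye on the amide hydrogen and the oxadiazole nitrogen as well. At the transition state the distance H7···N5 of molecule A comes to 2.5 Å; it is 4.3 Å at the start and 2.1 Å at the end. A turn about C1-C3 of molecule A comes with the motion.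

Over to molecule B, with the cyclopropane ring on the carbonyl carbon. The turn here passes a saddle point 16.1 kcal/mol above the start for molecule B. Counted from the start, the final form of molecule B is 3.2 kcal/mol higher. The side of O8 of molecule B is held by C10 at the start and by H9 at the end. At the saddle point C12-N9 of molecule B comes to 1.46 Å; it is 1.38 Å at the start and 1.39 Å at the end.

Each molecule has a single computed transition state here, and others may exist. That caveat goes in the margin of my notes. OrbMol v2 was built to copy ωB97M-V/def2-TZVPD. Setting the pair side by side gives the headline figure. From molecule A to molecule B the barrier goes up by 5.7 kcal/mol. Look past the amide too: molecule A has a methylphenyl on its pyrimidine and a chlorophenyl on its oxadiazole, while molecule B has a urea joining a phenylene ring to a tert-butyl isoxazole. The molecules differ in more than the groups next to the axis.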